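Take the step as drawn: `CC[N+:2](=[CH2:4])[O-:8].C/[CH:6]=[CH:7]/C1OCCO1>>CC[N:2]1[CH2:4][C@@H:6](C)[C@H:7](C2OCCO2)[O:8]1`. Look at what sits on the reacting atoms. In the first molecule, N2 carries an ethyl group and a formal positive charge, O8 carries a formal negative charge, and C4 is a methylene end. In the second molecule, C6 carries a methyl group, and C7 carries a five-membered ring with two oxygen atoms in it.

Which bonds must change? C4-C6 forms and O8-C7 forms, while C6-C7 drops to a single bond and C4-N2 drops to a single bond. What do you get? In the product, N2, C4, C6, C7 and O8 make up a new five-membered ring. As drawn, from left to right, this step is a 1,3-dipolar cycloaddition of a nitrone to an alkene.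

Now to the calculation. The saddle point and the minima on both sides were optimised at B3LYP-D3(BJ)/def2-SVP, and every other level you meet today is a single point on those geometries. At the saddle point, the reacting atoms form a ring of five atoms, and its shape is exo. So you have two questions to keep in mind. How high is the barrier at each level? And how far does each value lie from the value at the geometry's own level?

Before any energy, you need the convention: unless something else is named, an energy here is an electronic energy at B3LYP-D3(BJ)/def2-SVP in the gas phase and a barrier is counted from the separated molecules. The calculation starts you off with a barrier of 5.7 kcal/mol at B3LYP-D3(BJ)/def2-SVP in the gas phase, in electronic energy, above the separated molecules.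

What about the second level? Here you find a barrier of 4.7 kcal/mol at PBE0-D3(BJ)/def2-SVP//B3LYP-D3(BJ)/def2-SVP in the gas phase, in electronic energy, above the separated molecules. The third level brings a barrier of 12.5 kcal/mol at ωB97M-V/def2-TZVP//B3LYP-D3(BJ)/def2-SVP in the gas phase, in electronic energy, above the separated molecules. And the fourth? It comes out with a barrier of 14.4 kcal/mol at ωB97X-D/def2-TZVP//B3LYP-D3(BJ)/def2-SVP in the gas phase, in electronic energy, above the separated molecules.

What about the product side? Take the levels in the same order. You begin with a -34.1 kcal/mol reaction energy at B3LYP-D3(BJ)/def2-SVP in the gas phase, in electronic energy, between the separate, relaxed molecules of the two sides. Next stands a -40.9 kcal/mol reaction energy at PBE0-D3(BJ)/def2-SVP//B3LYP-D3(BJ)/def2-SVP in the gas phase, in electronic energy, between the separate, relaxed molecules of the two sides. Then you have a -36.7 kcal/mol reaction energy at ωB97M-V/def2-TZVP//B3LYP-D3(BJ)/def2-SVP in the gas phase, in electronic energy, between the separate, relaxed molecules of the two sides. The list closes with a -33.7 kcal/mol reaction energy at ωB97X-D/def2-TZVP//B3LYP-D3(BJ)/def2-SVP in the gas phase, in electronic energy, between the separate, relaxed molecules of the two sides.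

Now back to the barriers, and to the second question. How far does each level lie from the one that located the saddle point? From B3LYP-D3(BJ)/def2-SVP to PBE0-D3(BJ)/def2-SVP//B3LYP-D3(BJ)/def2-SVP the barrier, counted from the separated molecules, moves by 1.0 kcal/mol: the two values count as about the same; both barriers are in electronic energy in the gas phase. Now the third level: from B3LYP-D3(BJ)/def2-SVP to ωB97M-V/def2-TZVP//B3LYP-D3(BJ)/def2-SVP the barrier, counted from the separated molecules, rises by 6.8 kcal/mol; both barriers are in electronic energy in the gas phase. And the fourth: from B3LYP-D3(BJ)/def2-SVP to ωB97X-D/def2-TZVP//B3LYP-D3(BJ)/def2-SVP the barrier, counted from the separated molecules, rises by 8.7 kcal/mol; both barriers are in electronic energy in the gas phase.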